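Start at the reactant end of the path, where nothing has changed and the two molecules are still intact. On the page the step is `CC[CH:4]=[N+:3]=[N-:2].C[C:5](C)=[CH2:7]>>CC[C@H:4]1[N:3]=[N:2][CH2:7][C:5]1(C)C`. As drawn, from left to right, this step is a 1,3-dipolar cycloaddition of a diazo compound to an alkene.

I read a scheme like this the way I read any reaction in a notebook, atom by atom. The left-hand molecule, `CC[CH:4]=[N+:3]=[N-:2]`, is diazopropane, a three-carbon chain whose end carbon, C4, carries the two nitrogens. C4 holds one hydrogen and an ethyl group and is joined by a double bond to N3. N3 bears the formal positive charge and is joined by a double bond to the end nitrogen, N2, which bears the formal negative charge. The other molecule, `[CH2:7]=[C:5](C)C`, is isobutene. Its double bond runs between C5 and C7, and its two ends differ as drawn: C5 carries two methyl groups and no hydrogen, while C7 is a bare methylene end with two hydrogens.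

Now match up the ends. C4 and N2 are the outer atoms of the diazo unit, and C5 and C7 are the two alkene carbons. C4-C5 forms, a new bond from the carbon with the ethyl group to the carbon with the two methyl groups. N2-C7 forms, a new bond from the end nitrogen, which has no substituent, to the methylene carbon. In the same step C4-N3 drops to a single bond, and C5-C7 drops to a single bond. Atoms that start out joined stay joined, and no hydrogen moves. At the saddle point the reacting atoms C4, N3, N2, C7 and C5 form a ring of five atoms.

The right-hand side is `CC[C@H:4]1[N:3]=[N:2][CH2:7][C:5]1(C)C`, a pyrazoline. Going round its ring from C4, the atoms run N3, N2, C7, C5 and back to C4. The formal charges on N3 and N2 are gone. C4 keeps its ethyl group and its hydrogen and is drawn with a defined configuration. C7 is a methylene group between N2 and C5. C5 carries both methyl groups and has four carbon neighbours. All the alkyl groups of the step therefore sit on the two neighbouring carbons C4 and C5.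

How far have the two new bonds C4-C5 and N2-C7 come at the saddle point?

Energies are electronic, at B3LYP-D3(BJ)/def2-SVP in the gas phase, counted from the complex of the two partners; how far a bond has come means the share made of its change in Wiberg bond order between the path's two ends. 19.4 kcal/mol is the barrier, -27.1 kcal/mol the reaction energy. The saddle point in numbers: C4-C5 2.29 Å (bond order 0.34) and N2-C7 2.24 Å (bond order 0.33). 34%: so far, on the mean, the two forming bonds have come at the saddle point; over 657 steps of the class, computed alike, the median is 34%, and the middle eight tenths run from 27% to 39%: this step lies inside that span. Halved at the median of their reaction energies, -23.3 kcal/mol, these steps show a median of 32% at the saddle points of the more downhill half and of 37% in the other half: in this class the bonds have come less far at the saddle points of the more downhill steps; this step is of the more downhill half. Beside two other classes computed alike, from the most downhill on, each with its median reaction energy and the median of how far the bonds have come at its saddle points: 1,461 steps of the kind a 1,3-dipolar cycloaddition of a nitrile oxide to an alkene: -34.6 kcal/mol, 26%; this step's own class, 657 steps: -23.3 kcal/mol, 34%; 152 steps of the kind a [1,5]-sigmatropic shift of a silyl group around a cyclopentadiene ring: +1.4 kcal/mol, 51%. For steps of this kind the more reliable ωB97M-V/def2-TZVP puts the reaction energy about 8 kcal/mol lower than B3LYP-D3(BJ)/def2-SVP does, which would make it about -35 kcal/mol for this step. At ωB97M-V/def2-TZVP the median reaction energy for this step's class would be about -31 kcal/mol in place of -23.3 kcal/mol. At ωB97M-V/def2-TZVP the median reaction energy for the 1,3-dipolar cycloaddition of a nitrile oxide to an alkene would be about -45 kcal/mol in place of -34.6 kcal/mol.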